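`COC(=O)C[N+:1](=[CH2:2])[O-:6].C[CH:9]=[CH2:8]>>COC(=O)C[N:1]1[CH2:2][CH2:8][C@@H:9](C)[O:6]1`

`c1ccc([N+:1](=[CH2:2])[O-:6])cc1.C[CH:9]=[CH2:8]>>C[C@@H:9]1[O:6][N:1](c2ccccc2)[CH2:2][CH2:8]1`

As drawn, from left to right, either reaction is a 1,3-dipolar cycloaddition of a nitrone to an alkene.

One group differs between the two structures, and it sits on N1: in the (methoxycarbonyl)methyl member N1 carries a methylene joined to a methyl ester, in the phenyl member a benzene ring bonded straight to N1. Everything else in the drawings is shared, apart from the configuration drawn at C9 in the products, which is arbitrary: each reaction gives both enantiomers. In each nitrone N1 bears the formal positive charge, is double-bonded to the methylene end C2, and is single-bonded to O6, which bears the formal negative charge. The partner in both members is propene: C8 is its methylene end, C9 the alkene carbon with the methyl group. Two bonds form, C2-C8 and O6-C9. C2-N1 drops to a single bond, and C8-C9 drops to a single bond. No bond breaks as drawn. Note where the changed group stands: on N1, an atom that takes neither new bond, right next to C2 and O6, which each take one. Its own atoms react in neither member. Each product is a saturated ring of five atoms, running N1, C2, C8, C9, O6, with the methyl group on C9 and the varied group still on N1. The formal charges are gone in both.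

No lower barrier is named where the two lie within 1.0 kcal/mol; every barrier below is an electronic energy in the gas phase; either member's barrier starts from the separated molecules; the geometries come from B3LYP-D3(BJ)/def2-SVP for both levels. Each member's transition state is the endo one; the exo paths are not compared here. At B3LYP-D3(BJ)/def2-SVP the barrier is 6.5 kcal/mol for the (methoxycarbonyl)methyl member and 4.5 kcal/mol for the phenyl member; the gap is 2.0 kcal/mol, and the lower barrier is the phenyl member's. For the (methoxycarbonyl)methyl member the barrier at B3LYP-D3(BJ)/def2-TZVP is 11.2 kcal/mol, for the phenyl member it is 8.9 kcal/mol: the phenyl member has the lower barrier, by 2.3 kcal/mol. Set against B3LYP-D3(BJ)/def2-SVP, B3LYP-D3(BJ)/def2-TZVP moves the (methoxycarbonyl)methyl member's barrier by +4.7 kcal/mol and the phenyl member's by +4.4 kcal/mol; the gap, the phenyl member's barrier less the (methoxycarbonyl)methyl member's, goes from -2.0 kcal/mol to -2.3 kcal/mol: a move of 0.3 kcal/mol. Across 348 counted pairs of 443 reactions in this class, a barrier's move has a median size of 5.6 kcal/mol, a gap's move one of 0.5 kcal/mol, and eight of ten gaps move by no more than 1.0 kcal/mol; taken over the 252 pairs whose gap is called at B3LYP-D3(BJ)/def2-SVP: the same order at B3LYP-D3(BJ)/def2-TZVP in 223, the other order in 2, too close to call in 27; this pair is among those counted. For a further pair of this class, what the gap is at B3LYP-D3(BJ)/def2-SVP serves as the estimate at B3LYP-D3(BJ)/def2-TZVP, and eight of ten stay within 1.0 kcal/mol of that; against a gap's 0.5 kcal/mol, a barrier's own median move is 5.6 kcal/mol: twice as much or more; these numbers leave aside how near either level comes to the truth. Worked on this pair: a move of 0.3 kcal/mol, within the allowance of 1.0 kcal/mol; the phenyl member has the lower barrier at B3LYP-D3(BJ)/def2-SVP and at B3LYP-D3(BJ)/def2-TZVP alike: the order holds.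

How often such an estimate holds was counted on some computed cases of the class; for further cases it may hold less often.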